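In `C[Si](C)(C)CC[S:9][O:6][CH2:3][C:1]#[CH:5]>>C[Si](C)(C)CC[S@:9]([CH:5]=[C:1]=[CH2:3])=[O:6]`, the bond to be made is C5-S9 and the bond to be broken is C3-O6. As drawn, from left to right, this step is a [2,3]-sigmatropic rearrangement of a propargylic sulfenate to an allenyl sulfoxide. The reactant `[CH:5]#[C:1][CH2:3][O:6][S:9]CC[Si](C)(C)C` is an open chain with no ring in it. Its sulfur, S9, carries two single bonds: one to O6 and one to a methylene carbon of a two-carbon chain, whose other end bears a trimethylsilyl group. Two carbons separate S9 from the silicon, and neither these carbons nor the silicon belong to the reacting atoms. O6 links S9 to C3, a methylene carbon, and C3 is joined by a single bond to C1. C1 and C5 are the two carbons of a triple bond. C5 is the alkyne end and carries one hydrogen. C1 carries no hydrogen, and it bonds to no atom outside the unit of C3, C1 and C5. The oxygen therefore stands at one end of this three-carbon unit, on C3, and the new bond from sulfur reaches the other end, C5. At the saddle point the reacting atoms S9, O6, C3, C1 and C5 form a ring of five atoms. The product `[CH2:3]=[C:1]=[CH:5][S@:9](=[O:6])CC[Si](C)(C)C` is again an open chain, now with three carbons in an allene: C1-C3 rises to a double bond, and C5-C1, a triple bond in the reactant, is a double bond here. O6-S9 rises to a double bond, O6 is bonded to sulfur alone, and S9 bears C5 and is drawn with a defined configuration.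

On geometries from B3LYP-D3(BJ)/def2-SVP throughout: electronic energies in the gas phase, with barriers from the reactant at its lowest located minimum. 24.7 kcal/mol at M06-2X/def2-TZVP, 22.9 kcal/mol at ωB97M-V/def2-TZVP: this step's barrier moves by -1.8 kcal/mol between the two. That move has a median of -1.8 kcal/mol in its class (66 steps computed alike) and runs from -2.5 kcal/mol to -1.5 kcal/mol in eight of ten: this step lies inside that span. What to allow for on a next step of this class computed alike: 0.7 kcal/mol around the barrier at M06-2X/def2-TZVP with the class's median added, as in eight of ten or more of these steps. On this step itself 24.7 kcal/mol with the median added gives 22.9 kcal/mol, 0.0 kcal/mol from the 22.9 kcal/mol at ωB97M-V/def2-TZVP: within that allowance; without the median added the miss is 1.8 kcal/mol; this step is itself among the 66 steps counted.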